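What could the forecaster see? It had the drawn step, `c1cc(ccc1[C@@H]([N:5](C1CCCCC1)CCC[CH2:4][Br:8])c1ccc(cc1)Cl)-c1cnccc1>>c1(Cl)ccc(cc1)[C@@H](c1ccc(cc1)-c1cnccc1)[N+:5]1([CH2:4]CCC1)C1CCCCC1.[Br-:8]`, and the two bonds marked as changing, N5-C4 and C4-Br8. What it could not see was any number of the calculation. What happens here is a ring closure in which an amine drives out bromide from its own chain.

In the reactant, N5 carries a cyclohexyl group, a four-carbon chain whose terminal carbon C4 bears Br8, and a carbon that holds a chlorophenyl ring and a phenyl ring with a pyridyl group. The product holds a five-membered ring with a positive charge on its nitrogen, and bromide stands apart. Three things have to be known: the barrier, and the length of each changing bond at the transition state.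

The forecaster pictured the nitrogen attacking the chain carbon from the back. The forecaster reasoned that a neutral molecule would give a separated charge pair here. It argued that in the gas phase this separation would be paid for almost entirely by the attraction between the two charges. It expected the carbon-bromine bond to be well stretched and the new nitrogen-carbon bond to be largely formed. The forecaster reasoned that closing the ring would help, since no bimolecular penalty should apply. The tether was thought to fall short of a linear arrangement of nitrogen, carbon and bromine, at some cost. The forecaster judged that the two large groups on nitrogen would hinder the attack, and that they should keep the forming bond a little longer than for a small amine. It expected the aryl groups to disperse the positive charge, and the alkyl groups should make the nitrogen a better donor than ammonia. The forecaster concluded that these effects could be weighed into one barrier and one length for each bond.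

What do the numbers say? A neural network potential named OrbMol v2 gave the energies and coordinates. Barriers count from the reactant-side minimum, in gas-phase free energy (Grimme's treatment of low modes, 1 atm and 298 K).

How high does the barrier lie? The computation returns a barrier of 31.3 kcal/mol. The blind guess of 24.0 kcal/mol for the barrier was 7.3 kcal/mol too low. The barrier comes from a single starting conformer.

And the balance between reactant and product? This step carries a 13.0 kcal/mol reaction energy, between the two end minima, the products staying together as an ion pair.

Next, the bonds themselves. The bond orders are Wiberg values, by GFN2-xTB. The transition state shows a bond order of 0.39 for N5-C4 at the transition state beside a bond order of 0.49 for C4-Br8.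

What do the lengths add? The reactant has a C4-Br8 length of 1.95 Å at the path's start. The saddle point has C4-Br8 of length 2.55 Å in the transition state. The guess of 2.55 Å for C4-Br8 was right to the printed digit.

The remaining question concerns the new bond. The product has N5-C4 measuring 1.53 Å at the path's product end, and the optimised saddle point has an N5-C4 separation of 1.97 Å at the saddle. The forecast of 2.08 Å for N5-C4 ended up 0.11 Å too long. The potential was fitted to ωB97M-V in def2-TZVPD. The uphill reaction energy belongs to the gas phase. A polar solvent stabilises the ammonium and bromide ions, and there such a ring closure runs downhill.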